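What has to happen to the small ring in `[N:8]1=[N+:3]([CH2-:2])[CH2:4]1` for it to end up as the open chain `[N:8]([N:3]=[CH2:2])=[CH2:4]`, and how far along is that at the saddle point?

Start with the drawing. The reactant is a ring of three atoms: N3, N8 and C4. N3 carries the formal positive charge, is drawn doubly bonded to N8, and holds an exocyclic methylene, C2, with the formal negative charge. C4 is a ring methylene bonded to both nitrogens. In the product there is no ring: the chain reads C2, N3, N8, C4, with a methylene at each end.

Compare the two drawings bond by bond. C4-N3 breaks; that is the only bond lost, and no new bond is made. C2-N3 rises to a double bond. C4-N8 rises to a double bond, and N3-N8 drops to a single bond. The formal charges on N3 and C2 are gone in the product. The reacting atoms at the saddle point form a ring of three atoms.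

Questions to carry forward. How stretched is the breaking bond at the transition state? How much double-bond character have the two carbon-nitrogen bonds picked up there? Does the charge on N3 and C4 shift on the way? Is there any stop along the path?

Geometry to begin with. The optimised structures have C4-N3 measuring 1.42 Å at the reactant end of the path and C4-N3 measuring 1.70 Å at the transition state.

For the electronic side, note that the bond orders are of Wiberg's kind, in the IAO basis and the charges are IAO charges. At the saddle point I find a C4-N3 bond order of 0.61 at the transition state, and C4-N3 has made 39% of its change in bond order. The two bonds heading toward double show a C2-N3 bond order of 1.68 and a C4-N8 bond order of 1.31.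

Charges next, each atom against itself. The ring nitrogen goes from N3 with a charge of 0.16 e at the reactant end of the path to N3 with a charge of 0.03 e at the transition state. The ring carbon goes from C4 with a charge of -0.07 e at the reactant end of the path to C4 with a charge of -0.05 e at the transition state.

Where does that place the saddle point between the two ends? This is an early transition state. On the question of a stop along the way, the path runs in one stage.

Now energies, with the convention stated once: unless something else is named, an energy here is an electronic energy at B3LYP-D3(BJ)/def2-SVP in the gas phase, and a barrier is counted from the minimum at the reactant end of the path. How high is the climb, and does the answer depend on the functional? In the calculation, with the saddle point and the minima on both sides kept as optimised at B3LYP-D3(BJ)/def2-SVP, the barrier in electronic energy above the minimum at the reactant end of the path in the gas phase comes to 20.3 kcal/mol at B3LYP-D3(BJ)/def2-SVP, 22.5 kcal/mol at M06-2X/def2-TZVP and 19.8 kcal/mol at ωB97M-V/def2-TZVP. Where does the step end? The ring opening comes with a -35.0 kcal/mol reaction energy in electronic energy between the minima at the two ends of the path at B3LYP-D3(BJ)/def2-SVP in the gas phase.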